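Start at the reactant end of the path, and take on trust only what the drawing shows. The step as drawn is `C1CO[B:4]([CH2:7][C:6]#[CH:5])O1.Fc1cccc([CH:8]=[O:1])c1>>Fc1cccc([C@@H:8]([CH:5]=[C:6]=[CH2:7])[O:1][B:4]2OCCO2)c1`. The left side holds two molecules. In `[CH:5]#[C:6][CH2:7][B:4]1OCCO1`, B4 stands in a five-membered ring with two oxygen atoms and a two-carbon bridge, and it carries the methylene carbon C7. C7 is joined to C6, and C6 shares a triple bond with the terminal carbon C5. In `[O:1]=[CH:8]c1cccc(F)c1`, the aldehyde carbon C8 holds a double bond to O1 and stands on a benzene ring that bears a fluorine atom. On the right, C8 carries O1, C5 and that ring, O1 is bonded to B4, and C5, C6 and C7 are linked by two double bonds. Reading from one side to the other, C5-C8 forms, B4-O1 forms, and C7-B4 breaks. C6-C7 rises to a double bond, and O1-C8 drops to a single bond.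

The step drawn here, read from left to right, is a propargylboration of an aldehyde, in which the far end of the triple bond takes the carbonyl carbon over a ring of six.

Terms first: unless the sentence names something else, read every energy as electronic energy at B3LYP-D3(BJ)/def2-SVP in the gas phase and every barrier as measured from the complex of the two partners. Likewise, the bond orders are of Wiberg's kind, in the IAO basis.

Take the atoms of C5-C8, B4-O1 and C7-B4: where do they stand at the near edge of the stretch? In the calculation, once 2% of the stretch of the path in which the bonds change lies behind, the electronic energy at B3LYP-D3(BJ)/def2-SVP in the gas phase has come to 6.0 kcal/mol above the complex of the two partners; C5-C8 measures 3.00 Å (bond order 0.02), B4-O1 measures 2.18 Å (0.17), C7-B4 measures 1.60 Å (0.92).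

Now B4 alone, with its two partners O1 and C7: do B4-O1 and C7-B4 change together, or one after the other? Along the path C7-B4 lags behind B4-O1. By what place on the stretch has each of these two reached the midpoint of its own change? B4-O1 has made half of its change by 42% of the stretch of the path in which the bonds change, and C7-B4 has made half of its change by 70% of that stretch. And the new carbon-carbon bond, C5-C8? C5-C8 has made half of its change by 67% of that stretch.

What do the same three bonds show at the middle of the stretch? On the computed path, once 50% of the stretch of the path in which the bonds change lies behind, the electronic energy at B3LYP-D3(BJ)/def2-SVP in the gas phase has come to 14.5 kcal/mol above the complex of the two partners; C5-C8 measures 2.40 Å (bond order 0.17), B4-O1 measures 1.59 Å (0.65), C7-B4 measures 1.70 Å (0.74).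

Where, then, does the transition state lie? The transition state comes at 59% of the stretch of the path in which the bonds change. How high is that pass? The computed climb to it is a barrier of 15.6 kcal/mol above the complex of the two partners, in electronic energy at B3LYP-D3(BJ)/def2-SVP in the gas phase. Beside it stands a barrier of 19.3 kcal/mol above the complex of the two partners, in electronic energy at ωB97M-V/def2-TZVP//B3LYP-D3(BJ)/def2-SVP in the gas phase.

At that saddle point, which has come further, B4-O1 or C5-C8? At the transition state, B4-O1 is further along than C5-C8. And B4-O1 against C7-B4? At the transition state, C7-B4 is less advanced than B4-O1. Is the transition state early, central or late? Early or late is judged here by the bond orders: on average the three forming and breaking bonds have come 43% of their way at the transition state (early under 40%, late over 60%), which makes it central; the place on the way, in per cent of the stretch, is a second measure. Along the path the bonds change in one stage.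

Onward, the path goes on beyond the point at 50% of the stretch of the path in which the bonds change: the energy there is still 45.0 kcal/mol above the minimum at the product end of the path. The calculation gives a reaction energy that comes to -30.5 kcal/mol between the minima at the two ends of the path, in electronic energy at B3LYP-D3(BJ)/def2-SVP in the gas phase.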